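The bonds to be made in `COc1ccc([C:9]#[N+:6][O-:5])cc1.CS[CH:4]=[CH2:8]>>COc1ccc([C:9]2=[N:6][O:5][CH2:8][C@H:4]2SC)cc1` are C9-C4 and O5-C8, and no bond breaks outright. The step drawn here, read from left to right, is a 1,3-dipolar cycloaddition of a nitrile oxide to an alkene. One reactant, `COc1ccc([C:9]#[N+:6][O-:5])cc1`, is a benzene ring with two groups in para positions: a methoxy group and the nitrile oxide unit, the three-atom chain of C9, N6 and O5. C9 is bonded to a ring carbon and, by a triple bond, to N6. N6 carries a formal positive charge and is singly bonded to O5, which carries a formal negative charge. The other reactant, `[CH2:8]=[CH:4]SC`, has a carbon-carbon double bond between C4 and C8. C4 bears the sulfur of a methylthio group and one hydrogen, and C8 is a methylene end with two hydrogens. The chain has its ends at C9 and O5: C9 pairs with C4, the sulfur-bearing carbon, and O5 pairs with C8, the methylene end. C9-N6 is a triple bond in the reactant and a double bond in the product. C4-C8 drops to a single bond. Between N6 and O5 the drawn structures show a single line on both sides, and the formal charges on these two atoms are absent from the product. At the saddle point the reacting atoms C9, N6, O5, C8 and C4 form a ring of five atoms. The product, `COc1ccc([C:9]2=[N:6][O:5][CH2:8][C@H:4]2SC)cc1`, has a new ring of five atoms, with the methoxyphenyl group on C9 and the methylthio group on C4, a stereocentre drawn with one configuration. Counted from the separated molecules; in this class two molecules meet at the saddle point; all at B3LYP-D3(BJ)/def2-SVP in the gas phase, the geometries and harmonic frequencies too. Vibrations keep half a quantum each even at absolute zero: the zero-point energy; its change on the way to the saddle point goes into the barrier. The barrier goes from 11.4 kcal/mol in electronic energy to 12.1 kcal/mol with zero-point energy: by +0.7 kcal/mol. Over 1,460 counted reactions of the class: a median of +0.8 kcal/mol, +0.2 kcal/mol to +1.2 kcal/mol for four in five. What to try on a further reaction of the class: add 0.8 kcal/mol, allow a margin of 0.6 kcal/mol; at least four cases in five stayed inside that. This reaction's own sum, 12.2 kcal/mol, misses the computed 12.1 kcal/mol by 0.1 kcal/mol: inside the margin.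

How often such an estimate holds was counted on some computed cases of the class; for further cases it may hold less often.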